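The reactant `C/C(N)=C\C=C(O)O` is a chain of four conjugated carbons, written with labels as `C/[C:5](N)=[CH:1]\[CH:6]=[C:8](O)O`. One terminus, C5, carries a methyl group and an amino group. The other terminus, C8, carries two hydroxyl groups. The inner carbons C1 and C6 each bear a hydrogen atom only. In the product `C[C:5]1(N)[CH:1]=[CH:6][C:8]1(O)O` the two termini are joined, so a ring of four carbons results. Four bonds are involved. C8-C5 forms. C8-C6 drops to a single bond, and so does C5-C1. C6-C1 rises to a double bond and stays as the sole double bond of the ring. The reacting atoms form a ring of four atoms at the transition state.

From the structures alone, the forecaster reasoned that this is a thermal ring closure of four electrons, a single pericyclic event. Since nothing else forms or breaks, it expected one transition state and a path without an intermediate. The forecaster argued that the reactant enjoys conjugation of the nitrogen and oxygen lone pairs with the carbon chain, and that the product would give this up along with one pi bond. It therefore expected a product above the reactant in energy, and a transition state that should look like the product. For the barrier, the forecaster assumed the usual cost of such a closure, which it expected the donor groups to ease only slightly.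

Two conventions are needed for what comes next. For all energies, energies are given in electronic energy at B3LYP-D3(BJ)/def2-SVP in the gas phase, unless something else is named, and a barrier is counted from the minimum at the reactant end of the path. For the bonds, the bond orders are of Wiberg's kind, in the IAO basis and the charges are IAO charges.

The quantity to watch along the path is the distance between the two termini and the bond order across it. On the way up from the reactant end, at 24% of the stretch of the path in which the bonds change the electronic energy at B3LYP-D3(BJ)/def2-SVP in the gas phase is 43.2 kcal/mol above the minimum at the reactant end of the path, with C8-C5 at 2.33 Å (bond order 0.22).

Where does the top of the path lie? According to the calculation, the transition state lies at 40% of the stretch of the path in which the bonds change. On the position of the transition state: the blind forecast that the transition state would be late does not hold: judged by how far the bond changes have come, the transition state is central.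

The height of that top is the next question. The calculation gives a barrier of 46.0 kcal/mol in electronic energy above the minimum at the reactant end of the path at B3LYP-D3(BJ)/def2-SVP in the gas phase. A single-point energy on the same geometries gives a barrier of 46.0 kcal/mol in electronic energy above the minimum at the reactant end of the path at ωB97M-V/def2-TZVP//B3LYP-D3(BJ)/def2-SVP in the gas phase. On the height: the blind forecast of 40.0 kcal/mol for the barrier in electronic energy above the minimum at the reactant end of the path at B3LYP-D3(BJ)/def2-SVP in the gas phase came out 6.0 kcal/mol too low.

Beyond the top, what remains to look at is the state of the new ring bond near the product end. There, at 98% of the stretch of the path in which the bonds change the electronic energy at B3LYP-D3(BJ)/def2-SVP in the gas phase is 26.4 kcal/mol above the minimum at the reactant end of the path, with C8-C5 at 1.69 Å (bond order 0.82).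

The remaining matter is the form of the path as a whole: the blind forecast that the path would run in one stage holds: the path has a single stage.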